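`CC(=O)OC[C:6]1=[CH:1][O:8][C:9]1(C)C>>CC(=O)OC[C:6]([CH:1]=[O:8])=[C:9](C)C`

`C[C:9]1(C)[O:8][CH:1]=[C:6]1C(=O)C(F)(F)F>>C[C:9](C)=[C:6](C(=O)C(F)(F)F)[CH:1]=[O:8]`

The two reactions drawn here belong to one class: read from left to right, each is a four-electron ring opening of a 2H-oxete.

Both reactions share one core, and the same thing happens to it in the acetoxymethyl member and in the trifluoroacetyl member. Each starting molecule is a four-membered ring of three carbons and one oxygen. Going round it: C1 carries a hydrogen and is double-bonded to C6, C6 is singly bonded to C9, C9 carries two methyl groups and is singly bonded to O8, and O8 is singly bonded back to C1. In each reaction one ring bond breaks: O8-C9. No new bond forms between atoms that were apart. As drawn, O8-C1 rises to a double bond, C6-C9 rises to a double bond, and C1-C6 drops to a single bond. The ring is gone in the product. The one group that changes sits directly on C6, a reacting atom that stays bonded to C1 and C9 throughout. In the acetoxymethyl member that group is a methylene carrying an acetate oxygen; in the trifluoroacetyl member it is a ketone carbonyl carrying a trifluoromethyl group. Each product is an open-chain aldehyde: C1 is now the aldehyde carbon, attached to C6, and C6 is double-bonded to C9, which keeps its two methyl groups. The changed group stays on C6, drawn unaltered.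

Which barrier is the lower is said only for gaps over 1.0 kcal/mol; a barrier means, for both members, the height above the reactant at its lowest located minimum; all barriers here are electronic energies from one level, B3LYP-D3(BJ)/def2-SVP; no structure is optimised anew in the solvent model: the geometries are the gas-phase ones.

In the gas phase one finds a barrier of 22.2 kcal/mol for the acetoxymethyl member and of 18.9 kcal/mol for the trifluoroacetyl member; the trifluoroacetyl member's is the lower by 3.3 kcal/mol.

The barriers in a conductor-like polarizable continuum model of acetonitrile are 20.6 kcal/mol for the acetoxymethyl member and 16.5 kcal/mol for the trifluoroacetyl member: the trifluoroacetyl member has the lower barrier, by 4.1 kcal/mol.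

The barriers move by -1.6 kcal/mol for the acetoxymethyl member and by -2.4 kcal/mol for the trifluoroacetyl member between the gas phase and the conductor-like model of acetonitrile; the trifluoroacetyl member's barrier less the acetoxymethyl member's makes a gap of -3.3 kcal/mol before the change and of -4.1 kcal/mol after, a move of 0.8 kcal/mol.

Across 368 counted pairs of 264 reactions in this class, the same change of medium moves a barrier by 1.8 kcal/mol in the median and a pair's gap by 0.4 kcal/mol, sizes without sign; eight of ten gaps move by 0.9 kcal/mol or less; of the 296 pairs whose gap is called in the gas phase, the order in the conductor-like model of acetonitrile is the same in 287, the reverse in none and too close to call in 9; the count takes in this pair too.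

As for a further pair of this class, the estimate of the gap in the conductor-like model of acetonitrile is the gap in the gas phase, to within 0.9 kcal/mol in eight cases of ten; a barrier by itself moves by 1.8 kcal/mol in the median, at least twice as far as a gap (0.4 kcal/mol); how true the continuum model is lies outside these numbers.

With 0.8 kcal/mol, the move of this pair's gap lies within the allowance of 0.9 kcal/mol; the pair's order holds: the trifluoroacetyl member has the lower barrier in the gas phase and in the conductor-like model of acetonitrile.

How often such an estimate holds was counted on some computed cases of the class; for further cases it may hold less often.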